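How high is the barrier to turning one ring against the other in each of these two molecules? A good answer starts at the drawings and reaches the energies last, and it first names where its numbers come from. The structures and energies are those of OrbMol v2 (a neural network potential). The first molecule is `c1(C(F)(F)F)[c:6]([c:4](-[c:1]2[c:8](cc(F)c[cH:10]2)[F:9])[nH:5]n1)[N+]([O-:2])=O`, compound P. Its pyrazole ring carries a nitro group and a trifluoromethyl group, and through C4 it is joined to C1 of a benzene ring bearing fluorines. The second molecule is `C(=O)([C@H](Nc1c2c(ccc(c2)F)nc(c1C#N)-c1c[cH:19][c:16](-[c:12]2[cH:18]ccc[c:20]2[O:17]CC)[c:14]([F:15])c1)C)O`, compound Q. Here C12 of a benzene ring with an ethoxy group is joined to C16 of another benzene ring, which bears a fluorine and a quinoline ring; the quinoline in turn carries a fluorine, a nitrile and an alanine unit attached through its nitrogen. Each shows the passage of two linked aromatic rings through a common plane. The moving parts share a benzene ring with a fluorine on one flank of the axis, and they part at the other ring, a pyrazole in compound P and a benzene in compound Q. The four neighbours of each axis set what must pass what. Of the four atoms beside the axis of compound P, C8 bears a fluorine, C10 bears a hydrogen, C6 bears a nitro group and N5 bears a hydrogen. Of the four atoms beside the axis of compound Q, C20 bears an ether oxygen, C18 bears a hydrogen, C14 bears a fluorine and C19 bears a hydrogen.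

Start and end are drawn alike, and the path leads from a first minimum through a transition state to a second minimum. For compound P the labels to hold in mind are these: O2 is an oxygen of the nitro group, H10 the hydrogen on C10, H5 the hydrogen on N5 and F9 the fluorine on C8. Going through the plane brings C6 of compound P past C10 and N5 past C8. The angle between the two ring planes of compound P moves from about 45° through 8° in the transition structure to about 50°. At the transition state the torsion C6-C4-C1-C8 of compound P comes to -169°. Where C6 of compound P passes C10, the nearest approach is O2···H10 at 2.07 Å. Where N5 of compound P passes C8, the nearest approach is H5···F9 at 1.97 Å. The angle C6-C4-C1 of compound P goes from 134° in the first minimum to 135° at the saddle point and to 135° in the second minimum. C4-C1 of compound P is 1.47 Å at all three points.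

For compound Q, O17 is the ether oxygen, H19 the hydrogen on C19, H18 the hydrogen on C18 and F15 the fluorine on C14. Going through the plane brings C20 of compound Q past C19 and C18 past C14. The angle between the two ring planes of compound Q is about 55° in the first minimum, 0° at the saddle and about 55° in the second minimum. At the saddle point the torsion C20-C12-C16-C14 of compound Q comes to 180°. At the transition state, where C20 of compound Q meets C19, O17···H19 is down to 1.96 Å. At the transition state, where C18 of compound Q meets C14, H18···F15 is down to 1.94 Å. The angle C20-C12-C16 of compound Q moves from 121° through 124° in the transition structure to 121°. C12-C16 of compound Q goes from 1.48 Å in the first minimum to 1.50 Å at the transition state and to 1.48 Å in the second minimum.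

With both paths traced through their geometry, the energies come next. The zero is the starting form, in gas-phase electronic energy. The computation gives a climb of 2.6 kcal/mol to the saddle point for compound P and a climb of 7.8 kcal/mol to the saddle point for compound Q. One starting conformer of each molecule was followed. The end of compound P lies at 0.1 kcal/mol against the start, which counts as level. The end of compound Q lies at 0.1 kcal/mol against the start, which counts as level. Each molecule has a single located transition state here, and others may exist. Those two climbs are the answer to the opening question. The potential was fitted to ωB97M-V with def2-TZVPD. Setting the two climbs side by side gives a single figure. From compound P to compound Q the barrier goes up by 5.2 kcal/mol. The comparison sets a pyrazole with its nitro group against a benzene with its ethoxy group, and a quinoline ring appears in compound Q alone. These are different molecules, so a gap in barrier need not come from the axis alone.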